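Look at the drawing before anything else: `COC(=O)[C:4](C)=[N+:9]=[N-:8].c1coc(C[C:5]#[CH:3])n1>>COC(=O)[C@:4]1(C)[N:9]=[N:8][C:5](Cc2ncco2)=[CH:3]1`. What sits on the reacting atoms? C4, the diazo carbon of `COC(=O)[C:4](C)=[N+:9]=[N-:8]`, carries a methyl group and an ester group. C3 is the terminal alkyne carbon and carries its hydrogen. C5, the internal alkyne carbon, carries a methylene. Two bonds form, C4-C3 and N8-C5, and a five-membered ring closes in the product.

Now the second reaction: `COC(=O)[C:4](C)=[N+:9]=[N-:8].COC(=O)CC[C:5]#[CH:3]>>COC(=O)CC[C:5]1=[CH:3][C@:4](C)(C(=O)OC)[N:9]=[N:8]1`. What has changed? You find the same diazo partner, the same reacting atoms and the same methylene on C5. The change sits on that methylene, which carries an oxazole ring in the oxazol-2-yl member and a second methylene with an ester group in the (methoxycarbonyl)methyl member. The varied group stands not on a reacting atom but on a neighbour of one.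

What might someone conclude from the structures alone? The forecaster reasoned that the diazo partner would prefer an alkyne made poor in electrons. It reasoned that the saturated carbon next to the triple bond would leave the varied group only induction and through-space contact. The forecaster expected the oxazole carbon to pull electron density somewhat more strongly and through one carbon fewer than the remote ester. The forecaster thought that the ester would withdraw too and that neither group would reach the reacting centers. The forecaster concluded that the two barriers would come out about the same and that the oxazol-2-yl member would have the slightly lower one.

Unless something else is named, an energy here is an electronic energy at ωB97M-V/def2-TZVP on geometries from B3LYP-D3(BJ)/def2-SVP in the gas phase and a barrier is counted from the separated molecules. As for the pair of barriers, the blind forecast that the two barriers would come out about the same does not hold: the barrier in electronic energy above the separated molecules at ωB97M-V/def2-TZVP//B3LYP-D3(BJ)/def2-SVP in the gas phase for the (methoxycarbonyl)methyl member, 18.2 kcal/mol, is higher than that for the oxazol-2-yl member, 16.3 kcal/mol. The blind forecast of 0.4 kcal/mol for the gap between the two barriers in electronic energy above the separated molecules at ωB97M-V/def2-TZVP//B3LYP-D3(BJ)/def2-SVP in the gas phase came out 1.5 kcal/mol too small. What separates the two members, then? In the calculation, the barrier in electronic energy above the separated molecules at ωB97M-V/def2-TZVP//B3LYP-D3(BJ)/def2-SVP in the gas phase of the oxazol-2-yl member lies 1.9 kcal/mol below that of the (methoxycarbonyl)methyl member.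

Now the transition states. The methylene hangs on C5, and your eye goes to N8-C5, then to C4-C3 at the terminal carbon. How long is each, and how far has each come? The bond orders are of Wiberg's kind, in the IAO basis, at B3LYP-D3(BJ)/def2-SVP. For the optimised structures, the two members are about the same in the C4-C3 distance, the N8-C5 distance, the mean share of their change in bond order that the two forming bonds have made and the synchronicity, all at the transition state. Where on the path do they stand? The transition state is early in both members.

Where does the step end? Going by the calculation, the reaction energy in electronic energy between the separate, relaxed molecules of the two sides at ωB97M-V/def2-TZVP//B3LYP-D3(BJ)/def2-SVP in the gas phase for the oxazol-2-yl member, -51.6 kcal/mol, is lower than that for the (methoxycarbonyl)methyl member, -49.4 kcal/mol. And the barriers at the geometry's own level? As computed, the barrier in electronic energy above the separated molecules at B3LYP-D3(BJ)/def2-SVP in the gas phase for the (methoxycarbonyl)methyl member, 12.9 kcal/mol, and that for the oxazol-2-yl member, 12.9 kcal/mol, are about the same.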